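At the reactant end of the path, before any bond has started to change, the molecule is the azide `Fc1cccc(/[CH:4]=[CH:5]/[CH2:8][N:9]=[N+:1]=[N-:3])c1`. Read along its chain, it has an aryl group on C4, a carbon-carbon double bond between C4 and C5, the methylene carbon C8 on C5, and the azide nitrogen N9 on C8. The azide runs N9, N1, N3, with N3 as its free terminus. C4 and C5 each carry one hydrogen, C8 carries two, and the double bond is drawn trans. The aryl group is a benzene ring with a fluorine meta to the ring carbon that holds C4. The whole step as drawn is `Fc1cccc(/[CH:4]=[CH:5]/[CH2:8][N:9]=[N+:1]=[N-:3])c1>>Fc1cccc([C@@H:4]([N:3]=[N+:1]=[N-:9])[CH:5]=[CH2:8])c1`. The step drawn here, read from left to right, is a [3,3]-sigmatropic shift of an allylic azide (Winstein rearrangement).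

Across the step one bond forms and one breaks. N3-C4 forms, joining the free terminus of the azide to the carbon that bears the aryl group. N9-C8 breaks, freeing the methylene carbon from its nitrogen. The carbon chain is rebonded in the same step: C5-C4 drops to a single bond and C8-C5 rises to a double bond. The atoms involved make up a chain of six in the reactant: N3, N1, N9, C8, C5 and C4. No bond of the benzene ring changes, and neither does the bond to fluorine.

The three nitrogens stay connected in the order N9, N1, N3, and N1 has the formal positive charge on both sides of the arrow. Both nitrogen-nitrogen links are drawn as double bonds in each structure. The formal negative charge stands on N3 in the reactant and on N9 in the product. What differs in the drawing is which terminal nitrogen holds a carbon: N9 in the reactant, N3 in the product.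

The product `[CH2:8]=[CH:5][C@H:4]([N:3]=[N+:1]=[N-:9])c1cccc(F)c1` is again an azide, an isomer of the reactant. Its C4 carries four different groups: a hydrogen, the aryl group, N3 and the vinyl group made of C5 and C8. C4 is thus a stereocentre, drawn with one configuration. C8 is now a terminal methylene and bears no nitrogen.

How far a bond has come means the share that it has made of its change in Wiberg bond order between the path's two ends; energies are electronic, at B3LYP-D3(BJ)/def2-SVP, in the gas phase, counted from the minimum at the reactant end of the path. 25.5 kcal/mol is the barrier, +4.3 kcal/mol the reaction energy. The saddle point has N3-C4 at 2.13 Å (bond order 0.34) and N9-C8 at 2.24 Å (bond order 0.28). At the saddle point the two forming and breaking bonds have come 54% of their way on the mean; its class, 47 steps computed alike, has a median of 53%, with eight of ten from 50% to 54%: this step lies at the upper edge of that span, within a point of its end. Of these steps the half with a reaction energy of +3.7 kcal/mol or under has its saddle points at a median of 50%, the other half at 54%: in this class the bonds have come less far at the saddle points of the less uphill steps; this step is of the more uphill half. Taken class by class, 154 classes computed alike: the classes' saddle points lie at a median of 26% in the third with the most downhill median reaction energies (-108.0 kcal/mol to -35.0 kcal/mol), 39% in the middle third, 51% in the third at the uphill end (-10.0 kcal/mol to +38.3 kcal/mol); this step's class, at +3.7 kcal/mol, belongs to the last third; for related steps textbooks know this direction, the more downhill the earlier the saddle point, as the Hammond postulate. Of every 100 steps of this step's class 0 have the bond in N3-C4's place further along at the saddle point, 94 the one in N9-C8's place, and in 6 the two are level or no call can be made; in this step N9-C8 is the further along. On a next step of this step's class allow for 3 points to either side of the class's median: eight of ten or more of its steps lie within that; less far the less uphill that next step is.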